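`C[O:1][C@@:3](C)(O)[C@H:5](C)[OH:4]`

On the drawing, C3 carries a methyl group, a hydroxyl group, the methoxy oxygen O1 and the neighbouring carbon C5, while C5 carries a methyl group, a hydrogen and the hydroxyl oxygen O4: `C[O:1][C@@:3](C)(O)[C@H:5](C)[OH:4]>>C[O:1][C@H:5](C)[C:3](C)(O)[OH:4]`. Two carbon-oxygen bonds form and two carbon-oxygen bonds break: this pattern the step shares with the other members of its class, steps that start from one molecule, all from two public data sets, all recomputed alike. In the steps of one class the same bonds change and the same ones share an atom; the members have at most 9 non-hydrogen atoms. The reactant is a hemiketal with a secondary alcohol on the adjacent carbon: C3 is the hemiketal carbon and C5 is the alcohol carbon. O1 links C3 to its methyl group, and O4 is the oxygen of the alcohol. Both C3 and C5 are stereocentres as drawn. In this step C3-O1 breaks and C5-O4 breaks. C3-O4 forms and C5-O1 forms. O1 takes its methyl group across to C5, and O4 takes its hydrogen across to C3. At the saddle point, C3, O1, C5 and O4 form a ring of four atoms. The product is a geminal diol with a methyl ether on the adjacent carbon: C3 now bears two hydroxyl groups beside its methyl group, and C5 now bears a methoxy group in place of its hydroxyl group. With two hydroxyl groups on it, C3 is no stereocentre in the product as drawn. Barriers from the minimum at the reactant end of the path, in electronic energy, in the gas phase, on geometries optimised at B3LYP-D3(BJ)/def2-SVP. +0.1 kcal/mol: by so much this step's barrier moves from B3LYP/def2-SVP, 78.2 kcal/mol, to B3LYP-D3(BJ)/def2-SVP, 78.3 kcal/mol. Its class, 127 steps computed alike, has a median of -0.3 kcal/mol for that change, with eight of ten from -0.6 kcal/mol to 0.0 kcal/mol: this step lies over the upper end of that span. A small median move, -0.3 kcal/mol: the allowance is what to mind; for a next step computed alike expect the barrier at B3LYP-D3(BJ)/def2-SVP within 0.3 kcal/mol of its barrier at B3LYP/def2-SVP plus the class's median: eight of ten or more of the counted steps lay inside. This step's own barriers, 78.2 kcal/mol at B3LYP/def2-SVP and 78.3 kcal/mol at B3LYP-D3(BJ)/def2-SVP, differ by 0.1 kcal/mol; adding the median gives 77.9 kcal/mol and leaves 0.4 kcal/mol: outside the allowance; here the barrier at B3LYP/def2-SVP taken as it is lies nearer than the sum. This step is one of the 127 steps counted.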